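`CC[N:2]=[N+:9]=[N-:6].COC(=O)C[C:3]#[C:7]C`

The groups at the reacting atoms can be read straight off the drawing: an ethyl group on N2 at one end of the azide, a methyl group on C7 at one end of the alkyne, and on C3, at the other end of that alkyne, a methylene carrying a methyl ester. The step as drawn is `CC[N:2]=[N+:9]=[N-:6].COC(=O)C[C:3]#[C:7]C>>CC[n:2]1[n:9][n:6][c:7](C)[c:3]1CC(=O)OC`. The step drawn here, read from left to right, is a 1,3-dipolar cycloaddition of an azide to an alkyne. On the left stand two separate molecules: the azide, a chain of three nitrogens with a formal plus charge on N9 and a formal minus charge on N6, and the alkyne, whose triple bond lies between two carbons inside the chain. On the right stands one uncharged molecule, a triazole, with a five-membered ring of three nitrogens and two carbons. Two bonds are new on the product side, N2-C3 and N6-C7, each joining an end of the azide to an end of the alkyne. The drawing shows no atom lost. The azide's N2-N9 and N9-N6 are drawn as double bonds and C3-C7 as a triple bond; on the product side all three are drawn as ring bonds of the triazole. The ethyl group and the ester-bearing methylene stand on neighbouring ring atoms, N2 and C3, and the methyl group stands on C7, the ring neighbour of N6. A single level serves throughout, B3LYP-D3(BJ)/def2-SVP in the gas phase, for geometries and harmonic frequencies too; for both reaction energies the reactant side's energy is taken off the product side's: a difference between the separate, relaxed molecules of the two sides; the class is one in which two molecules become one. The correction of this step is +5.2 kcal/mol: its reaction energy is -76.3 kcal/mol in electronic energy and -71.1 kcal/mol with zero-point energy. Zero-point energy is what vibrations hold even at absolute zero; one molecule made from two has more vibrations than the two had together. Leaving the class aside and counting all 22,029 computed steps in which two molecules become one, none larger than 28 non-hydrogen atoms, the correction has a median of +4.5 kcal/mol, and four in five lie between +3.4 kcal/mol and +5.6 kcal/mol; for a step whose class is not counted, that gives: electronic reaction energy plus 4.5 kcal/mol, margin 1.1 kcal/mol. That count is mostly of cycloadditions, though, and a whole class of any kind can lie outside its margin. Within the class, over 427 counted steps, the correction has its median at +4.9 kcal/mol; +4.3 kcal/mol to +5.3 kcal/mol holds four of five; this step lies inside that range. The class's rule gives a further step's reaction energy with zero-point energy as its electronic reaction energy plus 4.9 kcal/mol, give or take 0.6 kcal/mol, as far as that range reaches from the median; both margins are on the correction between the two kinds of energy, neither on the level's own error. On this step the coarser rule gives -71.8 kcal/mol against -71.1 kcal/mol computed: 0.7 kcal/mol apart, inside the coarser rule's margin of 1.1 kcal/mol. The class's rule yields -76.3 kcal/mol plus 4.9 kcal/mol, that is -71.4 kcal/mol, and leaves 0.3 kcal/mol to the computed -71.1 kcal/mol: inside the class's margin of 0.6 kcal/mol; the nearer estimate is the class's.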